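What sits on the atoms that react here, and which bonds are new once the two molecules have joined?

Start with the groups on the drawing: `C1C[N+:2]([O-:6])=[CH:5]C1.N#CC[C:1]#[CH:4]>>N#CC[C:1]1=[CH:4][C@H:5]2CCC[N:2]2[O:6]1`. The step drawn here, read from left to right, is a 1,3-dipolar cycloaddition of a nitrone to an alkyne.

The nitrone `[O-:6][N+:2]1=[CH:5]CCC1` is a ring of five atoms: N2, C5 and three methylene groups. N2 carries the positive formal charge and bears O6, which carries the negative one, and N2 is double-bonded to C5. Besides N2, C5 holds one hydrogen and a methylene group of the ring. The alkyne `[CH:4]#[C:1]CC#N` is an open chain with the triple bond C4-C1: C4 is the terminal carbon and holds one hydrogen, while C1 bears a cyanomethyl group.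

The product `N#CC[C:1]1=[CH:4][C@H:5]2CCC[N:2]2[O:6]1` has C5-C4 and O6-C1 as new bonds. They close a second ring of five atoms, made up of O6, C1, C4, C5 and N2, which shares the edge C5-N2 with the original ring. No atom leaves. C5-N2 drops to a single bond, and C4-C1 drops to a double bond. N2 and O6 carry no formal charge in the product. C5 is a stereocentre there, drawn with one configuration.

By reaction energy is meant the difference between the separate, relaxed molecules of the two sides; the geometries come from B3LYP-D3(BJ)/def2-SVP and stay the same at both levels; all energies are electronic energies in the gas phase. From B3LYP-D3(BJ)/def2-SVP to B3LYP-D3(BJ)/def2-TZVP this step's reaction energy goes from -53.4 kcal/mol to -46.4 kcal/mol: the reaction energy shifts by +7.0 kcal/mol. For this class (416 counted steps), the shift has a median of +7.6 kcal/mol, eight of ten from +6.4 kcal/mol to +8.9 kcal/mol; this step is among those counted and lies inside that span. Given a further step of the class, add 7.6 kcal/mol to the value at B3LYP-D3(BJ)/def2-SVP, and the result estimates its reaction energy at B3LYP-D3(BJ)/def2-TZVP; the margin is 1.3 kcal/mol (how far the span above reaches from its median); such a margin covers the move from one level to the other and says nothing of the error left at the second. Worked on this step, -53.4 kcal/mol plus 7.6 kcal/mol makes -45.8 kcal/mol; the calculation at B3LYP-D3(BJ)/def2-TZVP has -46.4 kcal/mol; 0.6 kcal/mol apart, inside the margin.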